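Let us start with what is drawn on the board: `C/[N:9]=[CH:6]/[CH:8]=[CH:7]\[O:1][C:2](=O)c1c(F)c(F)c(F)c(F)c1F` and `C/[N:9]=[CH:6]/[CH:8]=[CH:7]\[O:1][C:2](=O)C[Si](C)(C)C`. Both carry the same chain: an imine nitrogen N9 bearing a methyl group, joined through C6, C8 and C7 to the ester oxygen O1, and O1 is bonded to the carbonyl carbon C2. We see that N9-C2 forms and O1-C2 breaks in the same step, so the acyl group passes from oxygen to nitrogen. Along the chain, C6-C8 and C7-O1 each rise to a double bond, while N9-C6 and C8-C7 each drop to a single bond. One thing differs between the two molecules: the group on C2. That carbon gains one bond and loses another, so the change sits directly on a reacting atom. In one member the group is pentafluorophenyl, in the other (trimethylsilyl)methyl.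

What should such a change do? The forecaster pictured N9 swinging onto C2 and negative charge gathering around it. It reasoned that anything making C2 more electrophilic should lower the barrier. The forecaster argued that the five fluorines should pull density out of the ring and out of C2. It thought the (trimethylsilyl)methyl group would release a little density and offer no way to spread that charge. The forecaster concluded that the pentafluorophenyl member should have the lower barrier and guessed the size of the gap.

Now for energies: what follows is electronic energy at ωB97M-V/def2-TZVP on geometries from B3LYP-D3(BJ)/def2-SVP in the gas phase wherever nothing else is named, with each barrier counted from the reactant at its lowest located minimum. The blind forecast that the pentafluorophenyl member would have the lower barrier holds: the barrier in electronic energy above the reactant at its lowest located minimum at ωB97M-V/def2-TZVP//B3LYP-D3(BJ)/def2-SVP in the gas phase for the (trimethylsilyl)methyl member, 16.7 kcal/mol, is higher than that for the pentafluorophenyl member, 11.8 kcal/mol. On the size of the gap, the blind forecast of 4.0 kcal/mol for the gap by which the pentafluorophenyl member would lie below the other, both barriers taken in electronic energy above the reactant at its lowest located minimum at ωB97M-V/def2-TZVP//B3LYP-D3(BJ)/def2-SVP in the gas phase, came out 0.9 kcal/mol too small, which counts as a hit. Side by side on the board, the barrier in electronic energy above the reactant at its lowest located minimum at ωB97M-V/def2-TZVP//B3LYP-D3(BJ)/def2-SVP in the gas phase of the pentafluorophenyl member lies 4.9 kcal/mol below that of the (trimethylsilyl)methyl member.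

Now we look at each member's transition state, with the group on C2 in mind. Charges are IAO charges and bond orders are Wiberg bond orders in the IAO basis, at B3LYP-D3(BJ)/def2-SVP. We ask about N9-C2, the bond that forms at that carbon, and then about O1-C2, the bond that breaks there. The two members are about the same in the mean share of their change in bond order that the two forming and breaking bonds have made, the charge on N9, the charge on C2 and the synchronicity, all at the transition state. In the calculation, the transition state is early in both members. O1 is the other end of the breaking bond. At this oxygen, the charge on O1 at the transition state of the (trimethylsilyl)methyl member, -0.36 e, is more negative than that at the transition state of the pentafluorophenyl member, -0.33 e.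

Where does each step end? N9 now carries the acyl group in `C[N:9](/[CH:6]=[CH:8]\[CH:7]=[O:1])[C:2](=O)c1c(F)c(F)c(F)c(F)c1F` and `C[N:9](/[CH:6]=[CH:8]\[CH:7]=[O:1])[C:2](=O)C[Si](C)(C)C`, and C7 with O1 forms an aldehyde group. The reaction energy in electronic energy between the separate, relaxed molecules of the two sides at ωB97M-V/def2-TZVP//B3LYP-D3(BJ)/def2-SVP in the gas phase for the pentafluorophenyl member, -6.8 kcal/mol, is lower than that for the (trimethylsilyl)methyl member, -3.3 kcal/mol. Finally, we write a second pair of barriers on the board, and the barrier in electronic energy above the reactant at its lowest located minimum at B3LYP-D3(BJ)/def2-SVP in the gas phase for the (trimethylsilyl)methyl member, 13.7 kcal/mol, is higher than that for the pentafluorophenyl member, 9.7 kcal/mol.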